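Which groups stand at the atoms that react? In `C[S@@:2](=[O:3])[C:8]1(C#N)CCCC[CH2:1]1>>C[S:2][OH:3].N#C[C:8]1=[CH:1]CCCC1`, C8 is a ring carbon that bears a cyano group and the sulfur S2, and it carries no hydrogen. S2 holds a methyl group and the oxygen O3, which is drawn double to it. C1, the ring neighbour of C8, bears H1 and one further hydrogen. The ring is made of six carbons.

As drawn, from left to right, this step is a sulfoxide syn elimination.

Which bonds change between these atoms? C8-S2 breaks, and the sulfur leaves the ring with its methyl group and O3. H1-C1 breaks and H1-O3 forms, a new bond on the oxygen that was bonded to sulfur alone. C1-C8 rises to a double bond.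

What comes out of the step? Two separate molecules. In `C[S:2][OH:3]`, S2 is bonded to the methyl group and by a single bond to O3, and O3 bears the former H1. In `N#C[C:8]1=[CH:1]CCCC1`, the new double bond has C8 with the cyano group at one end and C1 with one hydrogen at the other.

Geometries from B3LYP-D3(BJ)/def2-SVP; on them electronic energies in the gas phase, barriers from the reactant at its lowest located minimum.

At B3LYP/def2-SVP this step's barrier is 21.9 kcal/mol, at B3LYP-D3(BJ)/def2-SVP 22.0 kcal/mol: a move by +0.1 kcal/mol.

In its class 121 steps are computed alike, median move +1.0 kcal/mol; the middle eight tenths reach from +0.1 kcal/mol to +2.1 kcal/mol: this step lies at the lower edge of that span.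

A median move of +1.0 kcal/mol is less than the scatter around it: the allowance counts for more than the median; what carries over to a next step computed alike is the barrier at B3LYP/def2-SVP plus the class's median, with an allowance of 1.1 kcal/mol, as an estimate of the barrier at B3LYP-D3(BJ)/def2-SVP: no fewer than eight of ten counted steps lay within the allowance.

With nothing added this step's barriers at B3LYP/def2-SVP and at B3LYP-D3(BJ)/def2-SVP lie 0.1 kcal/mol apart; once the median is added the distance is 0.9 kcal/mol (the sum: 22.9 kcal/mol): within the allowance; for this one step adding the median widens the miss.

This step belongs to the 121 steps counted. With the geometries unchanged, a better level, ωB97M-V/def2-TZVP, gives this step a barrier of 37.2 kcal/mol.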